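What path does the reaction `C/[N:4]=[CH:8]/N.C[CH2:2]O>>C[NH:4][CH:8](N)[CH:2](C)O` follow, and how high is its barrier? As drawn, N4 carries a methyl group and stands in a double bond to C8, which carries an amino group. C2 carries a methyl group, a hydroxyl group and H2. Two bonds must form, C2-C8 and H2-N4, while C2-H2 breaks and C8-N4 drops to a single bond. At the transition state the reacting atoms C2, H2, N4 and C8 form a ring of four atoms.

The forecaster reasoned that this tight four-centre arrangement would make the addition a demanding one. It mistakenly called the aliphatic carbon-hydrogen bond unactivated, though this bond is α to the hydroxyl group, and expected it to add only reluctantly across the carbon-nitrogen double bond. The hydroxyl group on C2 was thought to make C2-H2 somewhat hydridic. The forecaster reasoned that the amino group on C8 would push electron density onto N4 and that the methyl group would add a little basicity there. It reasoned that H2 should therefore move readily toward N4. The forecaster argued that the same amino group would deactivate C8 toward attack, so that C2-C8 should lag. The forecaster concluded that H2-N4 would change before C2-C8. It judged that the transition state would be central. It reasoned that there would be one saddle and no intermediate, so that the path should run in one stage.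

Now to the calculation, where energies are given in electronic energy at B3LYP-D3(BJ)/def2-SVP in the gas phase, unless something else is named, and a barrier is counted from the complex of the two partners. The bond orders are of Wiberg's kind, in the IAO basis. Where does the transition state lie? The transition state comes at 45% of the stretch of the path in which the bonds change. The bonds to look at there are C2-C8, H2-N4 and C2-H2: at 45% of the stretch of the path in which the bonds change the electronic energy at B3LYP-D3(BJ)/def2-SVP in the gas phase is 89.2 kcal/mol above the complex of the two partners, with C2-C8 at 2.16 Å (bond order 0.34), H2-N4 at 1.36 Å (0.30), C2-H2 at 1.53 Å (0.21). At the transition state, C2-H2 is further along than C2-C8, and C2-H2 is further along than H2-N4 at the transition state. On the sequence: the blind forecast that H2-N4 would change before C2-C8 along the path meets numbers that point both ways: in bond order C2-C8 is slightly ahead at the transition state and H2-N4 is ahead late on the path, but neither leads by enough on every measure for a firm call. As regards the extent of bond change at this saddle point, the blind forecast that the transition state would be central holds: the three forming and breaking bonds have made 48% of their change in bond order at the transition state, on average: by that measure (under 40% early, over 60% late) it is central; where it lies on the way, in per cent of the stretch, is another measure.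

The climb to this saddle point comes out as a barrier of 90.9 kcal/mol in electronic energy above the complex of the two partners at ωB97M-V/def2-TZVP//B3LYP-D3(BJ)/def2-SVP in the gas phase. On the path itself the calculation finds a barrier of 89.2 kcal/mol in electronic energy above the complex of the two partners at B3LYP-D3(BJ)/def2-SVP in the gas phase. The blind forecast of 60.0 kcal/mol for the barrier in electronic energy above the complex of the two partners at B3LYP-D3(BJ)/def2-SVP in the gas phase lies 29.2 kcal/mol under the calculated value.

Then H2 is the atom to look at: at 97% of the stretch of the path in which the bonds change the electronic energy at B3LYP-D3(BJ)/def2-SVP in the gas phase is 24.8 kcal/mol above the complex of the two partners, with C2-C8 at 2.00 Å (bond order 0.79), H2-N4 at 1.02 Å (0.91), C2-H2 at 2.41 Å (0.00). The point at 97% of that stretch is not the path's end: its energy stands 30.3 kcal/mol above the minimum at the product end of the path. The calculation gives a reaction energy of -5.5 kcal/mol in electronic energy between the minima at the two ends of the path at B3LYP-D3(BJ)/def2-SVP in the gas phase. How many stages does the path have? The blind forecast that the path would run in one stage holds: along the path the bonds change in one stage.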